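How high is the barrier of the step `C[Si](C)(C)[C:9]([CH:1]=[CH2:4])=[CH2:3].FC[CH:8]=[O:7]>>C[Si](C)(C)[C:9]1=[CH:1][CH2:4][O:7][C@H:8](CF)[CH2:3]1`, and what does that height depend on? C9 carries the trimethylsilyl group and stands in the diene between C3 and C1, while C3 and C4 are the two methylene ends. C8 is the aldehyde carbon, double-bonded to O7, and it carries the fluoromethyl group. C3-C8 forms and C4-O7 forms, which closes a six-membered ring in the product. In the same step C9-C1 rises to a double bond, C3-C9 drops to a single bond, C1-C4 drops to a single bond and C8-O7 drops to a single bond. The step drawn here, read from left to right, is a hetero-Diels-Alder reaction of a diene with a heterodienophile. The reacting atoms form a ring of six atoms at the transition state, which is endo.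

The forecaster reasoned that the silyl group would act as a weak donor into the diene and raise its highest occupied orbital. The forecaster reasoned that the fluoromethyl group should lower the empty orbital of the carbonyl. It argued that a carbon-oxygen double bond would still be a poor dienophile. The diene would also have to pay for its cisoid conformation. The forecaster judged that the barrier would reflect these two costs. For the energy of the whole step, two pi bonds would be traded for two sigma bonds. The forecaster expected less energy to be released than in an all-carbon case since the carbon-oxygen pi bond would be strong and the new sigma bond only modestly stronger.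

To put numbers on the step, unless the sentence names something else, read every energy as electronic energy at ωB97M-V/def2-TZVP on geometries from B3LYP-D3(BJ)/def2-SVP in the gas phase and every barrier as measured from the separated molecules. The calculation finds a barrier that comes to 19.8 kcal/mol in electronic energy above the separated molecules at ωB97M-V/def2-TZVP//B3LYP-D3(BJ)/def2-SVP in the gas phase. The blind forecast of 26.0 kcal/mol for the barrier in electronic energy above the separated molecules at ωB97M-V/def2-TZVP//B3LYP-D3(BJ)/def2-SVP in the gas phase was 6.2 kcal/mol too high.

That count starts from the separated molecules. The two partners also form a complex, a minimum of its own, and from there the calculation has a barrier that comes to 24.5 kcal/mol in electronic energy above the complex of the two partners at ωB97M-V/def2-TZVP//B3LYP-D3(BJ)/def2-SVP in the gas phase. Counted from the complex of the two partners the barrier in electronic energy at B3LYP-D3(BJ)/def2-SVP in the gas phase is 8.0 kcal/mol higher than counted from the separated molecules. Keep basis-set superposition in mind: with a double-zeta basis, partners that sit close use each other's basis functions, so the complex and the saddle point both come out a few kcal/mol too low relative to the separated molecules.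

The second question is the level of theory, with the geometries left untouched. With the saddle point and the minima on both sides kept as optimised at B3LYP-D3(BJ)/def2-SVP, the barrier in electronic energy above the separated molecules in the gas phase comes to 12.2 kcal/mol at B3LYP-D3(BJ)/def2-SVP, 11.5 kcal/mol at B3LYP-D3(BJ)/6-31G(d), 10.5 kcal/mol at PBE0-D3(BJ)/def2-SVP, 15.2 kcal/mol at PBE0-D3(BJ)/def2-TZVP and 19.8 kcal/mol at ωB97M-V/def2-TZVP. Three shifts complete the comparison. In electronic energy in the gas phase, the change from B3LYP-D3(BJ)/def2-SVP to B3LYP-D3(BJ)/6-31G(d)//B3LYP-D3(BJ)/def2-SVP moves the barrier, counted from the separated molecules, by 0.7 kcal/mol: the two values count as about the same. In electronic energy in the gas phase, the change from B3LYP-D3(BJ)/def2-SVP to PBE0-D3(BJ)/def2-SVP//B3LYP-D3(BJ)/def2-SVP lowers the barrier, counted from the separated molecules, by 1.7 kcal/mol. In electronic energy in the gas phase, the change from B3LYP-D3(BJ)/def2-SVP to PBE0-D3(BJ)/def2-TZVP//B3LYP-D3(BJ)/def2-SVP raises the barrier, counted from the separated molecules, by 3.0 kcal/mol.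

Where does the step lead? The path has a reaction energy of -22.3 kcal/mol in electronic energy between the minima at the two ends of the path at B3LYP-D3(BJ)/def2-SVP in the gas phase. The step shows a reaction energy of -24.1 kcal/mol in electronic energy between the minima at the two ends of the path at ωB97M-V/def2-TZVP//B3LYP-D3(BJ)/def2-SVP in the gas phase. The reaction has a reaction energy of -32.0 kcal/mol in electronic energy between the separate, relaxed molecules of the two sides at ωB97M-V/def2-TZVP//B3LYP-D3(BJ)/def2-SVP in the gas phase. The blind forecast of -22.0 kcal/mol for the reaction energy in electronic energy between the separate, relaxed molecules of the two sides at ωB97M-V/def2-TZVP//B3LYP-D3(BJ)/def2-SVP in the gas phase was 10.0 kcal/mol too high.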